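Which bonds change in `C[C:6](=[O:9])[C:2](C#N)=[C:4](C)[CH3:7]>>C/[C:6]([OH:9])=[C:2](\C#N)[C:4](C)=[CH2:7]`, and how high is the barrier of this step?

The step drawn here, read from left to right, is a [1,5] sigmatropic shift of hydrogen from a methyl group, cis to the carbonyl group, to the oxygen of an enone or enal, giving a dienol. The bond to make is H7-O9, and the bond to break is H7-C7. The reactant is an open-chain enone. C6 carries a methyl group and the carbonyl oxygen O9; C2 carries the cyano group and a double bond to C4; C4 carries two methyl groups, and one of them, C7, holds H7. Between these atoms, C6-O9 drops to a single bond, C2-C6 rises to a double bond, C4-C2 drops to a single bond, and C7-C4 rises to a double bond. The product is a dienol: O9 now bears the former H7 as a hydroxyl group, and C7 is a methylene end.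

B3LYP-D3(BJ)/def2-SVP, gas phase, for energies, geometries and harmonic frequencies alike; in this class one molecule passes through the saddle point, and both barriers count from the reactant at its lowest located minimum. The zero-point energy is the vibrational energy left at absolute zero; the saddle point's share less the starting point's is added to the electronic barrier. This step has an electronic barrier of 25.9 kcal/mol; with zero-point energy it stands at 23.0 kcal/mol: a correction of -2.9 kcal/mol. A median correction of -2.6 kcal/mol comes from 225 counted steps of the class; the range -2.8 kcal/mol to -2.5 kcal/mol covers four of five; the step told here lies under that range. Once 2.6 kcal/mol was taken off, the electronic barrier came within the margin, 0.2 kcal/mol, of the barrier with zero-point energy in at least four of five counted steps; estimate a further step likewise. Tried on this step: 25.9 kcal/mol with 2.6 kcal/mol taken off comes to 23.3 kcal/mol; the calculation gives 23.0 kcal/mol: 0.3 kcal/mol off, outside the margin.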